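Student: I have one saddle point for this cycloaddition; how high is its barrier once I name a different level?

Tutor: Start with the structures as drawn. The first molecule, `O=C[c:6]1[cH:4][cH:8]o[cH:9]1`, is a five-membered ring with one oxygen in it, and it carries an aldehyde group on C6. C6 lies between C4 and C9; C8 and C9 are the two ring carbons next to the ring oxygen. The second molecule, `[O:5]=[CH:3]c1cccs1`, is a thiophene ring that bears an aldehyde group, and this aldehyde group, C3 and O5, is what reacts. With labels the step is `O=C[c:6]1[cH:4][cH:8]o[cH:9]1.c1csc([CH:3]=[O:5])c1>>O=C[C:6]1=[CH:4][C@@H:8]2O[C@H:9]1[O:5][C@H:3]2c1cccs1`.

Two new bonds appear in the product: C8-C3 forms and C9-O5 forms. C3-O5 drops to a single bond, and C4-C6 rises to a double bond. At the saddle point the reacting atoms C3, O5, C9, C6, C4 and C8 form a ring of six atoms, and the approach is exo. The aldehyde group on C6 and the thiophene ring on C3 stay as they are.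

Now your question splits in two. What does going to each of the other levels do to the barrier? And how high is the barrier itself at each of them?

A convention is needed beforehand: barriers are counted from the separated molecules; unless something else is named they are given in electronic energy, in the gas phase, at B3LYP-D3(BJ)/def2-SVP. The saddle point and the minima on both sides were optimised at this level; every other level is a single point on those geometries.

Take the level without the correction term, then the other one. The calculation finds that, in electronic energy in the gas phase, the change from B3LYP-D3(BJ)/def2-SVP to B3LYP/def2-SVP//B3LYP-D3(BJ)/def2-SVP raises the barrier, counted from the separated molecules, by 6.9 kcal/mol. For the remaining level, in electronic energy in the gas phase, the change from B3LYP-D3(BJ)/def2-SVP to PBE0-D3(BJ)/def2-SVP//B3LYP-D3(BJ)/def2-SVP lowers the barrier, counted from the separated molecules, by 4.6 kcal/mol.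

Then the barriers themselves: on the geometries optimised at B3LYP-D3(BJ)/def2-SVP, the saddle point's and those of the minima on both sides, the barrier in electronic energy above the separated molecules in the gas phase comes to 28.5 kcal/mol at B3LYP-D3(BJ)/def2-SVP, 35.3 kcal/mol at B3LYP/def2-SVP and 23.9 kcal/mol at PBE0-D3(BJ)/def2-SVP.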